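`C[C:2](=[CH2:11])/[CH:3]=[CH:6]\[CH:10]=[CH:1]/[CH2:4]C`

Which groups sit on the reacting atoms? C4 is the methylene of an ethyl group at one end of the chain: it carries a methyl group and H4, and it is joined to C1. C11 is a terminal methylene at the other end, double-bonded to C2, and C2 carries a methyl group.

What changes between the two sides? The reaction as drawn is `C[C:2](=[CH2:11])/[CH:3]=[CH:6]\[CH:10]=[CH:1]/[CH2:4]C>>C/[C:2]([CH3:11])=[CH:3]/[CH:6]=[CH:10]\[CH:1]=[CH:4]\C`. H4-C11 forms and H4-C4 breaks. C4-C1, C10-C6 and C3-C2 rise to double bonds; C1-C10, C6-C3 and C2-C11 drop to single bonds. The step drawn here, read from left to right, is a [1,7]-sigmatropic hydrogen shift.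

What should the structures lead one to anticipate? The forecaster reasoned that the cis,cis triene could curl into a shallow helix that brings C4 and C11 close. It thought that the helix would be open and the transition state delocalized. For the two ends of the step, the forecaster argued that the product alkenes would be more highly substituted with their conjugation kept. It concluded that the step should run downhill.

How high is the saddle point? What follows is electronic energy at ωB97M-V/def2-TZVP on geometries from B3LYP-D3(BJ)/def2-SVP in the gas phase wherever nothing else is named, with each barrier counted from the reactant at its lowest located minimum. The calculation finds a 25.2 kcal/mol barrier in electronic energy above the reactant at its lowest located minimum at ωB97M-V/def2-TZVP//B3LYP-D3(BJ)/def2-SVP in the gas phase. The blind forecast of 21.0 kcal/mol for the barrier in electronic energy above the reactant at its lowest located minimum at ωB97M-V/def2-TZVP//B3LYP-D3(BJ)/def2-SVP in the gas phase was 4.2 kcal/mol too low.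

What does the kind of energy do to that number? Adding zero-point energy yields a 21.7 kcal/mol barrier in electronic energy with zero-point energy above the reactant at its lowest located minimum at ωB97M-V/def2-TZVP//B3LYP-D3(BJ)/def2-SVP in the gas phase. The enthalpy of activation is the difference in heat content between the saddle point and the reactant. For this kind of energy the saddle point stands at a 21.2 kcal/mol barrier in enthalpy above the reactant at its lowest located minimum at ωB97M-V/def2-TZVP//B3LYP-D3(BJ)/def2-SVP in the gas phase. Free energy comes next, with a 23.4 kcal/mol barrier in free energy (harmonic, 1 atm) above the reactant at its lowest located minimum at ωB97M-V/def2-TZVP//B3LYP-D3(BJ)/def2-SVP in the gas phase. Treating the low modes gives a 22.5 kcal/mol barrier in free energy (low modes after Grimme, 1 atm) above the reactant at its lowest located minimum at ωB97M-V/def2-TZVP//B3LYP-D3(BJ)/def2-SVP in the gas phase. The standard state comes last, where the calculation holds a 22.5 kcal/mol barrier in free energy (low modes after Grimme, 1 M) above the reactant at its lowest located minimum at ωB97M-V/def2-TZVP//B3LYP-D3(BJ)/def2-SVP in the gas phase.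

What does the level of theory do? Keeping the structures of the saddle point and of the minima on both sides as B3LYP-D3(BJ)/def2-SVP gave them, the barrier in electronic energy above the reactant at its lowest located minimum in the gas phase is 19.0 kcal/mol at B3LYP-D3(BJ)/def2-SVP, 22.5 kcal/mol at B3LYP/6-31G(d), 16.8 kcal/mol at PBE0-D3(BJ)/def2-SVP, 20.6 kcal/mol at ωB97X-D/def2-SVP and 25.2 kcal/mol at ωB97M-V/def2-TZVP.

What does a surrounding continuum do? Going from the gas phase to the SMD (solvation model based on density) continuum model of acetonitrile at B3LYP-D3(BJ)/def2-SVP, in electronic energy, moves the barrier, counted from the reactant at its lowest located minimum, by 0.4 kcal/mol, which counts as about the same.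

Where does the step lead? The path ends with a reaction energy in electronic energy between the minima at the two ends of the path at ωB97M-V/def2-TZVP//B3LYP-D3(BJ)/def2-SVP in the gas phase that comes to -3.1 kcal/mol. The separate molecules show a reaction energy in electronic energy between the separate, relaxed molecules of the two sides at ωB97M-V/def2-TZVP//B3LYP-D3(BJ)/def2-SVP in the gas phase that comes to -6.4 kcal/mol. The blind forecast of -5.0 kcal/mol for the reaction energy in electronic energy between the separate, relaxed molecules of the two sides at ωB97M-V/def2-TZVP//B3LYP-D3(BJ)/def2-SVP in the gas phase was 1.4 kcal/mol too high, which counts as a hit.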